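`O=c1o[cH:8][cH:7][cH:9][cH:4]1.C[C:5](C)=[CH2:1]>>C[C:5]1(C)[C@H:8]2OC(=O)[C@H:4]([CH:9]=[CH:7]2)[CH2:1]1`

`O=c1o[cH:8][cH:7][cH:9][cH:4]1.CN(C)C(=O)[C:5](C)=[CH2:1]>>CN(C)C(=O)[C@:5]1(C)[C@H:8]2OC(=O)[C@H:4]([CH:9]=[CH:7]2)[CH2:1]1`

Each of the two reactions drawn here, read from left to right, is a Diels-Alder reaction of a 2-pyrone with an alkene.

The single change between the two structures sits on C5, the substituted carbon of the alkene: the methyl member has two methyl groups there, and the dimethylcarbamoyl member has one methyl group and one dimethylcarbamoyl group. That group is an amide, joined to C5 through its carbonyl carbon and carrying two methyl groups on its nitrogen. C5 gains a bond in both reactions, and the changed group stands directly on that reacting atom. The other alkene carbon, C1, is a plain methylene end in both members.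

Both members share the other partner, a six-membered ring of five carbons and one oxygen, with a carbonyl group on a carbon beside the ring oxygen. Going round that ring from the carbonyl carbon, the next atoms are C4, C9, C7 and C8, and C8 is bonded to the ring oxygen.

Two bonds form: C4-C1 and C8-C5. No bond breaks. C4-C9, C7-C8 and C1-C5 each drop to a single bond, and C9-C7 rises to a double bond. Each product is a bridged lactone with C4 and C8 as bridgeheads, linked by three bridges of two atoms each: C9-C7, C1-C5, and the ring oxygen with the carbonyl carbon. C5 keeps the groups it carried in the alkene.

The geometries come from B3LYP-D3(BJ)/def2-SVP for both levels; at 1.0 kcal/mol or less a gap counts as too close to call; a barrier means, for both members, the height above the separated molecules; the numbers compared are electronic energies in the gas phase.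

The methyl member comes to a barrier of 18.5 kcal/mol at B3LYP-D3(BJ)/def2-SVP, the dimethylcarbamoyl member to one of 17.3 kcal/mol; the dimethylcarbamoyl member's is the lower by 1.2 kcal/mol.

At B3LYP-D3(BJ)/def2-TZVP one finds a barrier of 22.7 kcal/mol for the methyl member and of 22.1 kcal/mol for the dimethylcarbamoyl member; at 0.6 kcal/mol apart the two are too close to call.

From B3LYP-D3(BJ)/def2-SVP to B3LYP-D3(BJ)/def2-TZVP the methyl member's barrier moves by +4.2 kcal/mol and the dimethylcarbamoyl member's by +4.8 kcal/mol; the gap, the dimethylcarbamoyl member's barrier less the methyl member's, goes from -1.2 kcal/mol to -0.6 kcal/mol: a move of 0.6 kcal/mol.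

Among 178 counted pairs that 125 reactions of the class form, a gap moves by 0.4 kcal/mol in the median where a barrier moves by 4.0 kcal/mol (sizes alone), and by 0.9 kcal/mol or less in eight pairs of ten; of the 128 pairs whose gap is called at B3LYP-D3(BJ)/def2-SVP, the order is kept at B3LYP-D3(BJ)/def2-TZVP by 116, turned round by 1 and too close to call for 11; the count holds this pair too.

If a further pair of this class is in question, the gap at B3LYP-D3(BJ)/def2-TZVP is usually found within 0.9 kcal/mol of the gap at B3LYP-D3(BJ)/def2-SVP; a barrier by itself moves by 4.0 kcal/mol in the median, at least twice as far as a gap (0.4 kcal/mol); these numbers leave aside how near either level comes to the truth.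

The gap of this pair moves by 0.6 kcal/mol, which lies within the 0.9 kcal/mol of eight in ten; and the order that is called at B3LYP-D3(BJ)/def2-SVP cannot be called at B3LYP-D3(BJ)/def2-TZVP.

How often such an estimate holds was counted on some computed cases of the class; for further cases it may hold less often.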